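Two bonds have to be made in `C[CH:1]=[N+:9]=[N-:2].CCOC(=O)[C:6]#[CH:4]>>CCOC(=O)[C:6]1=[CH:4][N:2]=[N:9][C@H:1]1C`: C1-C6 and N2-C4. No bond has to be broken outright: C1-N9 drops to a single bond and C6-C4 drops to a double bond. The step drawn here, read from left to right, is a 1,3-dipolar cycloaddition of a diazo compound to an alkyne. In the diazo compound `C[CH:1]=[N+:9]=[N-:2]`, N9 bears a formal positive charge and N2 a formal negative charge, while C1 is double-bonded to N9 and carries the methyl group and one hydrogen. In the alkyne `CCOC(=O)[C:6]#[CH:4]`, C6 and C4 are joined by a triple bond; C6 carries the ester group and C4 carries one hydrogen. The labels fix which ends meet: C1, the carbon of the diazo unit, meets C6, the alkyne carbon with the ester group, and N2, the terminal nitrogen, meets C4, the alkyne carbon with the hydrogen. The central nitrogen N9 forms no new bond; it stays bonded to C1 and N2 and stands between them in the ring. In the product `CCOC(=O)[C:6]1=[CH:4][N:2]=[N:9][C@H:1]1C`, both formal charges are gone, and C1, N9, N2, C4 and C6 make up a ring of five atoms. C1 keeps the methyl group and its hydrogen, C6 keeps the ester group, and C4 keeps its hydrogen.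

Two conventions apply to what comes next. Throughout, unless the sentence names something else, read every energy as electronic energy at B3LYP-D3(BJ)/def2-SVP in the gas phase and every barrier as measured from the complex of the two partners. Likewise, by bond order is meant the Wiberg bond order in the IAO basis, by charge the IAO charge. Where on the path does the transition state lie? In the calculation, 33% of the stretch of the path in which the bonds change lies before the transition state. What lengths and bond orders do C1-C6 and N2-C4 show at that point? Once 33% of the stretch of the path in which the bonds change lies behind, the electronic energy at B3LYP-D3(BJ)/def2-SVP in the gas phase has come to 12.4 kcal/mol above the complex of the two partners; C1-C6 measures 2.31 Å (bond order 0.26), N2-C4 measures 2.22 Å (0.30). How high is the barrier to that point? The calculation finds a barrier that comes to 12.4 kcal/mol in electronic energy above the complex of the two partners at B3LYP-D3(BJ)/def2-SVP in the gas phase. Beside it stands a barrier that comes to 13.5 kcal/mol in electronic energy above the complex of the two partners at ωB97M-V/def2-TZVP//B3LYP-D3(BJ)/def2-SVP in the gas phase. How far have the two new bonds come at the transition state? The two forming bonds have made 25% of their change in bond order at the transition state, on average: by that measure (under 40% early, over 60% late) it is early; where it lies on the way, in per cent of the stretch, is another measure. Along the path the bonds change in one stage. Further along the path, what lengths and bond orders do C1-C6 and N2-C4 show? Once 75% of the stretch of the path in which the bonds change lies behind, the electronic energy at B3LYP-D3(BJ)/def2-SVP in the gas phase has come to 17.6 kcal/mol below the complex of the two partners; C1-C6 measures 1.78 Å (bond order 0.81), N2-C4 measures 1.80 Å (0.81). At 75% of that stretch the path is not yet at its end: the energy there lies 37.9 kcal/mol above the minimum at the product end of the path. The calculation gives a reaction energy that comes to -55.5 kcal/mol in electronic energy between the minima at the two ends of the path at B3LYP-D3(BJ)/def2-SVP in the gas phase.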